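`O=[C:5]1[CH2:3][C:7](c2cccc(Cl)c2)=[C:4](Cl)[CH2:8][O:6]1>>O=[C:5]=[O:6].Clc1cccc([C:7](=[CH2:3])[C:4](Cl)=[CH2:8])c1`

`CO[C:7]1=[C:4](Cl)[CH2:8][O:6][C:5](=O)[CH2:3]1>>CO[C:7]([C:4](Cl)=[CH2:8])=[CH2:3].O=[C:5]=[O:6]`

Taken from left to right as drawn, the one reaction is a retro-hetero-Diels-Alder loss of carbon dioxide from a 3,6-dihydro-2-pyranone to a diene and so is the other.

The single change between the two structures is the group on C7: the 3-chlorophenyl member carries a 3-chlorophenyl group there, the methoxy member a methoxy group. Each left-hand side is one molecule, a six-membered ring of five carbons and one oxygen. Read round that ring, C5 carries the carbonyl oxygen and is bonded to O6 and C3, C3 is a methylene bonded to C7, C7 is double-bonded to C4, C4 carries a chlorine, and C8 is a methylene bonded to C4 and O6. Each right-hand side is two molecules: carbon dioxide, made up of C5, O6 and the carbonyl oxygen, and an open-chain diene with C3 and C8 as its methylene ends and C7 and C4 as its inner carbons. For both members, C3-C5 breaks and C8-O6 breaks. C3-C7 rises to a double bond, C4-C8 rises to a double bond, and O6-C5 rises to a double bond, while C7-C4 drops to a single bond. The changed group stands on C7 on both sides, directly on an atom whose bonds change and next to C3 and C4. In the methoxy member its oxygen is bonded to C7, and its methyl lies one atom further off. In the 3-chlorophenyl member a carbon of the aryl ring is bonded to C7, and the chlorine of that group stands further off, at the meta position of the aryl ring.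

Neither the level nor the medium changes: each number is a reaction energy at B3LYP-D3(BJ)/def2-SVP in the gas phase; lower means further towards the negative; at 1.0 kcal/mol or less apart, two reaction energies are too close to call; the four numbers rest on the structures optimised at B3LYP-D3(BJ)/def2-SVP, on which the harmonic frequencies are computed at the same level; both reaction energies are defined alike: the difference between the separate, relaxed molecules of the two sides, with the left-hand side subtracted; each free energy is that of ideal gases at 1 atm and 298.15 K; where one molecule becomes two, vibration is traded for the free motion of a further molecule, and the entropy so gained puts the reaction energy in free energy below the electronic one.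

For the reaction energy in electronic energy the calculation returns 3.0 kcal/mol for the 3-chlorophenyl member and -1.4 kcal/mol for the methoxy member, so that the methoxy member lies 4.4 kcal/mol lower.

In free energy the 3-chlorophenyl member shows a reaction energy of -11.7 kcal/mol, the methoxy member one of -15.6 kcal/mol: the methoxy member is lower in reaction energy by 3.9 kcal/mol.

Run the methoxy member's reaction forwards and the 3-chlorophenyl member's backwards, on paper: the energy of that exchange is the methoxy member's reaction energy less the 3-chlorophenyl member's.

On going from electronic energy to free energy the reaction energy of the 3-chlorophenyl member shifts by -14.7 kcal/mol, the one of the methoxy member by -14.2 kcal/mol; with its sign, the difference is -4.4 kcal/mol before and -3.9 kcal/mol after the change, 0.5 kcal/mol apart.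

In this class, where 300 pairs of 247 reactions are counted, a pair's difference changes by a median of 0.5 kcal/mol, against 14.4 kcal/mol for a reaction energy alone, both as sizes; in eight pairs out of ten the change is 1.2 kcal/mol or less; of 215 pairs with a lower member in electronic energy, that member is still the lower in free energy in 176, the other one in 1, and the call is too close in 38; this pair was itself counted.

For one more pair from the class, take the difference as it stands in electronic energy and use that value in free energy: eight pairs out of ten stay within 1.2 kcal/mol; in 176 of the 215 ranked pairs the lower member stays the same; one reaction energy alone shifts by 14.4 kcal/mol in the median, at least double the 0.5 kcal/mol of a difference; the accuracy of the harmonic treatment is not what these counts test.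

Held against that rule, this pair's difference changes by 0.5 kcal/mol, within the rule's 1.2 kcal/mol; the methoxy member stays the lower member, in electronic energy and in free energy.

How often such an estimate holds was counted on some computed cases of the class; for further cases it may hold less often.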